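`[CH:7]#[N+:9][O-:3].FC(F)(F)/[N:2]=[CH:8]/c1ccccc1>>FC(F)(F)[N:2]1[CH:7]=[N:9][O:3][C@H:8]1c1ccccc1`

`FC(F)(F)[C:7]#[N+:9][O-:3].FC(F)(F)/[N:2]=[CH:8]/c1ccccc1>>FC(F)(F)[C:7]1=[N:9][O:3][C@H:8](c2ccccc2)[N:2]1C(F)(F)F`

Each of the two reactions drawn here, read from left to right, is a 1,3-dipolar cycloaddition of a nitrile oxide to an imine.

Same in both: the imine. N2 carries a trifluoromethyl group and is double-bonded to C8, and C8 carries a phenyl ring and one hydrogen. The other partner is a nitrile oxide in both cases: C7 is triple-bonded to N9, and N9 is single-bonded to O3, with a formal plus charge on N9 and a formal minus charge on O3. Two bonds form in each reaction, C7-N2 and O3-C8, and no bond is drawn as breaking. N2-C8 drops to a single bond. C7-N9, triple in the nitrile oxide, is drawn as a double bond in the product.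

The one group that differs is the substituent on C7: the hydrogen member has a hydrogen there, the trifluoromethyl member a trifluoromethyl group. That position is directly on a reacting atom: C7 is one end of the new C7-N2 bond. The trifluoromethyl group on N2 belongs to the imine and appears in both members.

Each product is a neutral ring of five atoms, running N2, C7, N9, O3, C8 and closing from C8 to N2. C8 keeps its phenyl ring and its hydrogen. The hydrogen member's product has a hydrogen on C7 and one trifluoromethyl group, on N2. The trifluoromethyl member's product has trifluoromethyl groups on both C7 and N2.

Both members' barriers are counted from the separated molecules; electronic energy and the gas phase apply to every barrier here; two barriers that lie 1.0 kcal/mol or less apart count as too close to call; the geometries come from B3LYP-D3(BJ)/def2-SVP for both levels.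

The hydrogen member's barrier stands at 9.5 kcal/mol and the trifluoromethyl member's at 6.3 kcal/mol at B3LYP-D3(BJ)/def2-SVP: the trifluoromethyl member has the lower barrier, by 3.2 kcal/mol.

At ωB97M-V/def2-TZVP one finds a barrier of 13.4 kcal/mol for the hydrogen member and of 11.2 kcal/mol for the trifluoromethyl member, a gap of 2.2 kcal/mol with the trifluoromethyl member as the lower.

From B3LYP-D3(BJ)/def2-SVP to ωB97M-V/def2-TZVP the hydrogen member's barrier moves by +3.9 kcal/mol and the trifluoromethyl member's by +4.9 kcal/mol; taken as the trifluoromethyl member's barrier less the hydrogen member's, the gap is -3.2 kcal/mol at B3LYP-D3(BJ)/def2-SVP and -2.2 kcal/mol at ωB97M-V/def2-TZVP, a move of 1.0 kcal/mol.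

Taking the counted pairs of the class together, 70 pairs of 61 reactions, by size, the median move is 4.0 kcal/mol for a barrier and 0.6 kcal/mol for a gap, and eight gaps of ten move by 1.0 kcal/mol or less; where the gap is called at B3LYP-D3(BJ)/def2-SVP, in 59 pairs, the order holds at ωB97M-V/def2-TZVP in 45, turns in 1 and is too close to call in 13; the count takes in this pair too.

Should a further pair of this class come up, the gap at B3LYP-D3(BJ)/def2-SVP stands for the gap at ωB97M-V/def2-TZVP, give or take 1.0 kcal/mol in eight cases of ten; a barrier by itself moves by 4.0 kcal/mol in the median, at least twice as far as a gap (0.6 kcal/mol); none of these numbers says how accurate either level is.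

The gap of this pair moves by 1.0 kcal/mol, which lies within the 1.0 kcal/mol that covers eight cases of ten; the order of the two holds, with the trifluoromethyl member the lower at B3LYP-D3(BJ)/def2-SVP as at ωB97M-V/def2-TZVP.

How often such an estimate holds was counted on some computed cases of the class; for further cases it may hold less often.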